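`Cl[C:2]#[N+:8][O-:3].C/[CH:9]=[N:4]/C>>C[C@@H:9]1[O:3][N:8]=[C:2](Cl)[N:4]1C`

`[CH:2]#[N+:8][O-:3].C/[CH:9]=[N:4]/C>>C[C@@H:9]1[O:3][N:8]=[CH:2][N:4]1C`

Each of the two reactions drawn here, read from left to right, is a 1,3-dipolar cycloaddition of a nitrile oxide to an imine.

Both the chloro member and the hydrogen member use the same imine, with a methyl group on N4 and a methyl group plus a hydrogen atom on C9. The other molecule in each is a nitrile oxide: C2 is triple-bonded to N8, and N8 is bonded to O3, with the formal plus charge on N8 and the formal minus charge on O3. Two bonds form in both reactions: C2-N4 and O3-C9. No bond breaks. N4-C9 drops to a single bond, and C2-N8, drawn triple, ends up drawn double. The one group that changes sits on C2: the chloro member carries a chlorine atom there, the hydrogen member a hydrogen atom. C2 is itself a reacting atom, one that gains a bond. The products are five-membered rings, running O3, N8, C2, N4, C9, with the formal charges gone. The chloro member's product keeps its chlorine on C2, and the hydrogen member's keeps its hydrogen there.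

Both kinds of energy rest on the geometries computed at B3LYP-D3(BJ)/def2-SVP, and the harmonic frequencies are computed there too; both members' barriers are counted from the separated molecules; no lower barrier is named where the two lie within 1.0 kcal/mol; every barrier below is computed at B3LYP-D3(BJ)/def2-SVP in the gas phase; to get the zero-point-corrected energy, the harmonic vibrations' zero-point energy is added to the electronic energy. In electronic energy, the chloro member has a barrier of 2.9 kcal/mol and the hydrogen member one of 9.1 kcal/mol: the two lie 6.2 kcal/mol apart, and the chloro member has the lower barrier. In the zero-point-corrected energy the calculation gives 3.7 kcal/mol for the chloro member and 10.5 kcal/mol for the hydrogen member; the chloro member's is the lower by 6.8 kcal/mol. With the change of the kind of energy the chloro member's barrier moves by +0.8 kcal/mol and the hydrogen member's by +1.4 kcal/mol; the gap between the two, counted as the hydrogen member's barrier less the chloro member's, changes from +6.2 kcal/mol to +6.8 kcal/mol, by 0.6 kcal/mol. Across 70 counted pairs of 61 reactions in this class, a gap moves by 0.4 kcal/mol in the median where a barrier moves by 1.0 kcal/mol (sizes alone), and by 0.7 kcal/mol or less in eight pairs of ten; counted over the 59 pairs whose gap is called in electronic energy: the same order in the zero-point-corrected energy in 58, the other order in none, too close to call in 1; this pair is one of those counted. Should a further pair of this class come up, the gap in the zero-point-corrected energy is usually found within 0.7 kcal/mol of the gap in electronic energy; the barriers themselves move at least twice as far: 1.0 kcal/mol in the median against 0.4 kcal/mol; these numbers leave aside how near the harmonic treatment comes to the truth. The gap of this pair moves by 0.6 kcal/mol, which lies within the 0.7 kcal/mol of eight in ten; the pair's order holds: the chloro member has the lower barrier in electronic energy and in the zero-point-corrected energy.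

How often such an estimate holds was counted on some computed cases of the class; for further cases it may hold less often.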